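Exam question: which bonds change in the step `[H]/N=[C:2](/[OH:8])[C:9](C)=[C:5]=C>>[H]/N=[C:2]1\[C:5](=C)[C:9]1(C)[OH:8]`, and how high is its barrier?

In the reactant `[H]/N=[C:2](/[OH:8])[C:9](C)=[C:5]=C`, C2 carries a hydroxyl group through O8 and a double bond to an imine nitrogen that bears one hydrogen. C9, the carbon adjacent to C2, carries a methyl group and is one end of an allene unit: it is double-bonded to C5, and C5 is double-bonded to a terminal methylene carbon.

What changes in this step is this: a carbon-carbon bond forms, a carbon-oxygen bond forms, a carbon-oxygen bond breaks and a carbon-carbon double bond becomes a single bond; the class of this step holds steps that start from one molecule, taken from a public data set and computed anew, that share one pattern of such changes with it. The sorting looks at the changing bonds and at which of them share an atom, at nothing beyond in the molecule; the members hold up to 10 non-hydrogen atoms.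

The hydroxyl oxygen O8 changes carbons: C2-O8 breaks and C9-O8 forms. C5, the central carbon of the allene unit, becomes bonded to C2: C2-C5 forms. C9-C5 drops to a single bond. At the saddle point the reacting atoms C2, O8, C9 and C5 form a ring of four atoms. The product `[H]/N=[C:2]1\[C:5](=C)[C:9]1(C)[OH:8]` holds a ring of three carbons, closed by the new bond C2-C5. In it C9 bears the hydroxyl group beside its methyl group, C5 bears an exocyclic methylene group, and C2 bears the imine nitrogen and no oxygen.

In this class one molecule passes through the saddle point; level, geometries and harmonic frequencies: B3LYP-D3(BJ)/def2-SVP, gas phase; both barriers count from the minimum at the reactant end of the path. Vibrations keep half a quantum each even at absolute zero: the zero-point energy; its change on the way to the saddle point goes into the barrier. This step's barrier is 98.9 kcal/mol in electronic energy and 94.6 kcal/mol with zero-point energy: a correction of -4.3 kcal/mol. 120 steps counted for the class: a median correction of -2.5 kcal/mol, four in five between -3.4 kcal/mol and -1.7 kcal/mol; this step's correction lies under that range. For a further step of the class: its electronic barrier less 2.5 kcal/mol, margin 0.9 kcal/mol: enough in at least four of five counted steps. For this step the median correction gives 96.4 kcal/mol, the computed barrier 94.6 kcal/mol: a gap of 1.8 kcal/mol, outside the margin.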